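Which bonds are made and which are broken is read from the labelled reaction `C/[N:4]=[N+:8](\C)[N-:2]c1cccc(Cl)c1.FC(F)(F)[C:9]#[CH:7]>>C[N:4]1[N:8](C)[N:2](c2cccc(Cl)c2)[CH:7]=[C:9]1C(F)(F)F`. The step drawn here, read from left to right, is a 1,3-dipolar cycloaddition of an azimine to an alkyne. Two bonds have to be made, N4-C9 and N2-C7, and no drawn bond is broken outright. The azimine is an open chain of three nitrogen atoms, N4, N8 and N2. N4 carries a methyl group and is drawn doubly bonded to N8. N8, the middle atom of the chain, carries another methyl group and the formal positive charge. N2 is singly bonded to N8, carries the formal negative charge and bears a phenyl ring with a chlorine atom meta to the nitrogen. The alkyne has two triply bonded carbon atoms. C7 is the terminal one and bears a hydrogen atom, while C9 bears the trifluoromethyl group. The two ends of the nitrogen chain are N4 and N2, and the two ends of the triple bond are C9 and C7. The drawn pairing joins the methyl-bearing N4 to the carbon with the trifluoromethyl group, and the aryl-bearing N2 to the carbon with the hydrogen atom. N4-N8 drops to a single bond. The product is a neutral five-membered ring of N4, N8, N2, C7 and C9, with no formal charge on any ring atom and with C9-C7 drawn as a double bond, the one double bond of the new ring. Geometries from B3LYP-D3(BJ)/def2-SVP; on them electronic energies in the gas phase, barriers from the separated molecules. Between B3LYP/def2-SVP and B3LYP-D3(BJ)/def2-SVP this step's barrier moves by -9.3 kcal/mol: from 16.2 kcal/mol to 6.9 kcal/mol. Among the 255 steps of its class computed alike the median move is -8.8 kcal/mol; between -10.2 kcal/mol and -7.4 kcal/mol lie eight of ten: this step lies inside that span. The barrier at B3LYP/def2-SVP with the class's median added came within 1.4 kcal/mol of the barrier at B3LYP-D3(BJ)/def2-SVP in eight of ten or more of these steps: allow for as much on a next step of the class. Tried on this step: 7.4 kcal/mol expected, 6.9 kcal/mol found at B3LYP-D3(BJ)/def2-SVP: off by 0.5 kcal/mol, inside the allowance.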